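In `C[N+:9](=[CH2:1])[N-:5]C(=O)C(F)(F)F.Clc1ccc([C:2]#[CH:7])cc1>>C[N:9]1[CH2:1][CH:7]=[C:2](c2ccc(Cl)cc2)[N:5]1C(=O)C(F)(F)F` the bonds to be made are C1-C7 and N5-C2, while C1-N9 drops to a single bond and C7-C2 goes from a triple bond to a double bond.

As drawn, from left to right, this step is a 1,3-dipolar cycloaddition of an azomethine imine to an alkyne.

Which molecule carries C1, N9 and N5? It is `C[N+:9](=[CH2:1])[N-:5]C(=O)C(F)(F)F`, a chain of three atoms. C1 is a methylene end, joined by a double bond to N9. N9 bears a methyl group and a formal positive charge. N5, singly bonded to N9, bears a formal negative charge and a trifluoroacetyl group, attached through its carbonyl carbon.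

Which molecule carries C2 and C7? It is `Clc1ccc([C:2]#[CH:7])cc1`, an alkyne with a terminal hydrogen on C7. C2 bears a benzene ring, and a chlorine stands para to that attachment.

Which end meets which? The methylene end C1 bonds to C7, the carbon with the hydrogen, and N5 bonds to C2, the carbon with the aryl ring.

What does the new molecule look like? `C[N:9]1[CH2:1][CH:7]=[C:2](c2ccc(Cl)cc2)[N:5]1C(=O)C(F)(F)F` is a five-membered ring of N9, C1, C7, C2 and N5, with the two nitrogens adjacent. Its one carbon-carbon double bond is C7-C2. C1 is now a ring methylene between N9 and C7. Both nitrogens are formally neutral, N9 with its methyl group and N5 with its trifluoroacetyl group, and C2 keeps the chlorophenyl ring beside N5.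

Barriers are told in electronic energy, at B3LYP-D3(BJ)/def2-SVP; nothing was optimised in a solvent model: the gas-phase geometries are kept, and the energy in such a model is computed on them as they are; the zero of every barrier is the separated molecules.

For this step a barrier of 2.0 kcal/mol in the gas phase stands beside one of 3.2 kcal/mol in a conductor-like polarizable continuum model of toluene: a change of +1.2 kcal/mol.

With 187 steps of this class counted, the median shift of the barrier is +1.7 kcal/mol; eight of ten lie between +1.0 kcal/mol and +3.0 kcal/mol; this step belongs to those counted and lies within that span.

With a further step of the class in view, the barrier in the conductor-like model of toluene is estimated as the one in the gas phase plus 1.7 kcal/mol, in most cases within 1.3 kcal/mol, the farthest that the span runs from its median; the margin is on the shift alone, not on how true the continuum model is; with 1.3 kcal/mol of margin on 1.7 kcal/mol, eight cases of ten share the sign of the shift, while its size runs from +1.0 kcal/mol to +3.0 kcal/mol.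

Worked through for this step, 2.0 kcal/mol plus 1.7 kcal/mol equals 3.7 kcal/mol; the barrier computed in the conductor-like model of toluene is 3.2 kcal/mol; the two lie 0.5 kcal/mol apart, inside the margin; without the 1.7 kcal/mol of the rule the gap is 1.2 kcal/mol.

How often such an estimate holds was counted on some computed cases of the class; for further cases it may hold less often.

B3LYP-D3(BJ)/def2-SVP puts this step's gas-phase barrier too low: on the same geometries ωB97M-V/def2-TZVP gives 10.4 kcal/mol.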